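`C=C[C:7]#[N+:8][O-:9].C[C:3](c1ncco1)=[S:6]`

A vinyl group sits directly on C7, the carbon of the nitrile oxide `C=C[C:7]#[N+:8][O-:9]`. C7 is joined by a triple bond to N8, which carries the formal positive charge, and N8 holds O9, which carries the formal negative charge. The second molecule is the thioketone `C[C:3](c1ncco1)=[S:6]`. Its carbon C3 has a double bond to the sulfur S6 and carries two groups: a methyl group and an oxazole ring, attached through the ring carbon that lies between the ring nitrogen and the ring oxygen. Neither C7 nor C3 bears a hydrogen. The vinyl group places a carbon-carbon double bond right beside C7, and the oxazole ring places its nitrogen and oxygen two bonds from C3. In the reaction, C7-S6 forms between the carbon end of the nitrile oxide and the sulfur, and O9-C3 forms between the oxygen end and the thioketone carbon, in the same step. C7-N8 drops to a double bond, and S6-C3 drops to a single bond. The product `C=C[C:7]1=[N:8][O:9][C@@:3](C)(c2ncco2)[S:6]1` has a new ring of five atoms: C3 now bears both oxygen and sulfur, and C7 bears sulfur.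

The numbers of 34 reactions of our own computing, each, as drawn, a 1,3-dipolar cycloaddition of a nitrile oxide to a thiocarbonyl group, stand together on a card (a summary in numbers, counted over reactions of one class) of this reaction's class; without exception they pair a nitrile oxide with a thioaldehyde whose thioformyl group stands on a saturated carbon or an aromatic ring, or a thioketone; their size: 11 to 21 non-hydrogen atoms in all. The setting: electronic energy, ωB97M-V/def2-TZVP//B3LYP-D3(BJ)/def2-SVP, the gas phase; a barrier is measured from the separated molecules. On the card the middle eight tenths of the barriers run from 1.7 kcal/mol to 5.5 kcal/mol, around a median of 3.5 kcal/mol. Estimating each member by the median of all the others gives a mean absolute error of 1.2 kcal/mol, and 79% of the members come out within two kcal/mol. The card's estimate for this reaction, made without it, comes to 3.5 kcal/mol. Computed for this reaction itself, the barrier is 4.6 kcal/mol. That lies inside the span of the card's middle eight tenths. Estimate and calculation lie 1.1 kcal/mol apart, the estimate too low; on the mean the card errs by 1.2 kcal/mol, so this miss is about as large. At the saddle point, for C7-S6 the card's middle eight tenths run from 2.35 Å to 2.49 Å, the card's estimate is 2.43 Å, the calculated length 2.39 Å; for O9-C3 the card's middle eight tenths run from 2.34 Å to 2.57 Å, the card's estimate is 2.49 Å, the calculated length 2.44 Å.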